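The azide `COc1cccc([N:9]=[N+:7]=[N-:4])c1` is a chain of three nitrogens, N9, N7 and N4. N9 carries a benzene ring, and that ring bears a methoxy group meta to N9. N7 in the middle holds the formal positive charge, and N4 at the other end holds the formal negative charge, with no substituent on it. The alkyne `C[C:2]#[CH:5]` has two reacting carbons: C2 carries a methyl group and C5 carries a hydrogen.

The product is `COc1cccc(-[n:9]2[n:7][n:4][c:2](C)[cH:5]2)c1`. The step drawn here, read from left to right, is a 1,3-dipolar cycloaddition of an azide to an alkyne. Two bonds form, N9-C5 and N4-C2. Each end of the nitrogen chain gets tied to one alkyne carbon, so a ring closes. The ring of the product has five members, three nitrogens and two carbons. The methyl group stays on C2, now the neighbour of N4, and the hydrogen stays on C5, now the neighbour of N9. The benzene ring with its methoxy group stays on N9. C5-C2 and N7-N4 stay in place as bonds of the ring.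

Energies and bond orders enter from here on. In this account, energies are given in electronic energy at B3LYP-D3(BJ)/def2-SVP in the gas phase and a barrier is counted from the complex of the two partners, unless something else is named. Alongside that, charges are IAO charges and bond orders are Wiberg bond orders in the IAO basis.

Take the two pairs of atoms that must join, N9 with C5 and N4 with C2. How far apart do they stand near the start of the stretch in which their bonds change, and what is the energy there? At 3% of the stretch of the path in which the bonds change, the electronic energy at B3LYP-D3(BJ)/def2-SVP in the gas phase is 14.4 kcal/mol above the complex of the two partners, with N9-C5 at 2.44 Å (bond order 0.08), N4-C2 at 2.51 Å (0.07).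

Where does the transition state lie on that stretch? The transition state lies at 31% of the stretch of the path in which the bonds change.

How high does it stand? The calculation puts the climb at a 20.7 kcal/mol barrier at B3LYP-D3(BJ)/def2-SVP in the gas phase, in electronic energy, above the complex of the two partners. Beside it stands a 24.8 kcal/mol barrier at ωB97M-V/def2-TZVP//B3LYP-D3(BJ)/def2-SVP in the gas phase, in electronic energy, above the complex of the two partners.

How far have N9-C5 and N4-C2 come at that saddle point, taken as a pair? The two forming bonds have made 23% of their change in bond order at the transition state, on average: by that measure (under 40% early, over 60% late) it is early; where it lies on the way, in per cent of the stretch, is another measure.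

Along the path the bonds change in one stage. What do N9-C5 and N4-C2 look like close to the far end of the stretch? At 98% of the stretch of the path in which the bonds change, the electronic energy at B3LYP-D3(BJ)/def2-SVP in the gas phase is 46.2 kcal/mol below the complex of the two partners, with N9-C5 at 1.49 Å (bond order 1.14), N4-C2 at 1.40 Å (1.24). The point at 98% of that stretch is not the path's end: its energy stands 19.1 kcal/mol above the minimum at the product end of the path. The calculation finds a reaction energy of -65.3 kcal/mol at B3LYP-D3(BJ)/def2-SVP in the gas phase, in electronic energy, between the minima at the two ends of the path.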